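Bonds to track in `COC(=O)[C@:8]12C[C@@](C)(OC)[C@H:3]([CH:6]=[CH:9]1)[O:5][C:7]2=O>>COC(=O)[C:8]1=[CH:9][CH:6]=[CH:3][C@](C)(OC)C1.O=[C:7]=[O:5]`: C8-C7 and C3-O5 are the two that break, and the drawing shows no new bond between atoms that were unconnected.

As drawn, from left to right, this step is a retro-Diels-Alder loss of carbon dioxide from the bicyclic adduct of a 2-pyrone and an alkene.

The reactant, `COC(=O)[C@:8]12[CH:9]=[CH:6][C@H:3]([O:5][C:7]1=O)[C@](C)(OC)C2`, is a bicycle with C8 and C3 as its bridgeheads and three two-atom bridges between them. One bridge is the double bond between C9 and C6, with C9 on C8 and C6 on C3. The second is the lactone bridge: C7, which carries the carbonyl oxygen, is bonded to C8, and the ring oxygen O5 is bonded to C3. The third is a methylene carbon on C8, joined to a carbon with a methyl and a methoxy group, which is bonded to C3. C8 also carries the methyl ester group, and C3 carries one hydrogen. The ring product, `COC(=O)[C:8]1=[CH:9][CH:6]=[CH:3][C@](C)(OC)C1`, is a six-membered carbocycle made of C8, C9, C6, C3, the carbon with the methyl and methoxy groups, and the methylene carbon. The other product, `O=[C:7]=[O:5]`, is made of C7, O5 and the carbonyl oxygen of the lactone. C8-C9 rises to a double bond, C6-C3 rises to a double bond, and C9-C6 drops to a single bond. The double bond at C8 stands next to the ester carbonyl. O5-C7 rises to a double bond, which gives C7 two double bonds to oxygen. C8 and C3 are drawn as stereocentres in the reactant, and neither is one in the ring product.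

All barriers rest on electronic energies from B3LYP-D3(BJ)/def2-SVP; every barrier is taken from the reactant at its lowest located minimum; the structures are the gas-phase ones throughout, and a solvent model is laid on them in single-point calculations.

This step's barrier stands at 30.4 kcal/mol in the gas phase and at 29.3 kcal/mol in a conductor-like polarizable continuum model of acetonitrile: the change of medium shifts the barrier by -1.1 kcal/mol.

Among the steps counted for the class, 400 in all, this change of medium moves the barrier by -1.8 kcal/mol in the median; -2.4 kcal/mol to -0.8 kcal/mol covers eight of ten steps; this step, itself counted, lies within that span.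

With a further step of the class in view, its barrier in the gas phase less 1.8 kcal/mol stands for the one in the conductor-like model of acetonitrile; the margin on that is 1.0 kcal/mol (so far does the span reach from its median); the margin is as wide as the shift scatters in the class and says nothing of a model's accuracy; more than half of the median shift is margin here (1.0 kcal/mol of 1.8 kcal/mol): the direction carries to a further step, the size much less so.

For the step at hand, 30.4 kcal/mol less 1.8 kcal/mol gives 28.6 kcal/mol; computed in the conductor-like model of acetonitrile, the barrier is 29.3 kcal/mol; the gap, 0.7 kcal/mol, lies inside the margin; without the 1.8 kcal/mol of the rule the gap is 1.1 kcal/mol. With the geometries unchanged, a better level, ωB97M-V/def2-TZVP, gives this step a gas-phase barrier of 37.6 kcal/mol.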